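How high is the barrier for this step? We put it on the board: `[Pd+:1]<-1([C@H:4](C(=O)OC)[CH2:3]c2c3c(c(O)c(c2)CN2Cc4ccccc4CC2)nccc3)<-[P:5](C(C)C)(CC[P:6]1(C(C)C)C(C)C)C(C)C>>[PdH+:1]<-1<-2(<-[CH:4](C(OC)=O)=[CH:3]2c2c3cccnc3c(c(CN3Cc4c(CC3)cccc4)c2)O)<-[P:6](C(C)C)(CC[P:5]1(C(C)C)C(C)C)C(C)C`

OrbMol v2 (a neural network potential) yielded the coordinates and energies. We read the chain from the metal outward: Pd1 carries C4, C4 bears a methyl ester and is bonded to C3, and C3 bears H3 and a quinoline. That quinoline carries a hydroxyl group and, through a methylene link, the nitrogen of a tetrahydroisoquinoline. The change drawn is a beta-hydride elimination at cationic palladium. Arrows mark ligand atoms that lend electrons to the metal, and arrows from neighbouring carbons stand together for one side-on hold. At the start Pd1 holds bis(diisopropylphosphino)ethane. Though it is not drawn, at the start H3 and C3 are already held by Pd1, an agostic contact. As drawn, Pd1-H3 forms, and C3-H3 breaks; C3 joins Pd1 as part of the bound alkene. The system is a cation with one charge, computed without a counterion.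

The forecaster saw the structures, the kind of step and a remark on the starting form, and no number. It reasoned that an electron-hungry cationic metal, already held by the agostic contact, had paid for much of the approach, with C3-H3 stretched and the four-centre arrangement nearly in place, leaving only a short slide of H3 onto Pd1. It credited the donating diphosphine with enriching the metal enough to accept the hydride and back-donate to the new alkene, yet it worried that a phosphorus roughly opposite H3 would weaken the new Pd1-H3 bond. It judged that the ester on C4 made the emerging alkene a poorer sigma donor to the cation, though still an acceptor of back-donation, while the aryl group on C3 eased the departure of the hydride by stabilising positive character at C3. The phenol and the amine arm it set aside as remote, adding little beyond bulk. It therefore placed the end slightly uphill or about level, with a late, shallow saddle point, where Pd1-H3 was almost a full bond and C3-H3 largely broken, hydride transfer on such flat surfaces being well advanced.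

Now we turn from the forecast to the calculation and set out its terms. OrbMol v2 imitates ωB97M-V/def2-TZVPD; a small network trained at that level on like steps corrected the electronic energies. At the start C4 stands across Pd1 from P6, at the end the former H3 from P5, and no rearranged form was examined. The zero is the starting minimum, with gas-phase electronic energy, if nothing else is said. The calculation yields an activation barrier of 3.7 kcal/mol in electronic energy. One starting conformer lies behind the barrier. We write 2.6 kcal/mol as the free energy of activation at 298 K and one atmosphere (low modes treated after Grimme) beside it. Thermal terms were taken from the uncorrected potential. Zero-point energy is not part of the electronic energies, and a hydrogen moves in this step. The end lies at 0.2 kcal/mol in electronic energy against the start, which counts as level. The free energy of the step at 298 K comes to 0.2 kcal/mol.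

We take H3 first, the atom in motion. At the outset C3-H3 is 1.21 Å, at the top 1.70 Å, and at the top Pd1-H3 is 1.60 Å, at the finish 1.57 Å. Then we look at the carbons that become the alkene. Pd1-C3 goes from 2.29 Å at the outset to 2.27 Å at the top, and Pd1-C4 passes from 2.07 Å at the outset to 2.16 Å at the top and to 2.29 Å at the finish. C4-C3 is 1.49 Å at the outset, 1.41 Å at the top and 1.37 Å at the finish. The bound alkene ends with its two groups on opposite sides of the double bond. We finish with the phosphorus atoms, which stay on Pd1 throughout. Pd1-P5 runs from 2.26 Å at the outset to 2.33 Å at the top and to 2.37 Å at the finish, while Pd1-P6 goes from 2.32 Å at the outset to 2.28 Å at the top and to 2.24 Å at the finish. At the top the angle C4-Pd1-P5 comes to 103°; it is 105° at the outset and 98° at the finish.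

The verdicts remain, and we read them in turn. On the barrier in electronic energy the forecaster said 6.0 kcal/mol, which is 2.3 kcal/mol too high. The forecast of 1.60 Å for Pd1-H3 at the transition state met the computed value, and the guess of 1.47 Å for C3-H3 at the saddle ended up 0.23 Å too short.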